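In `c1ccc([C@H:8]2O[CH2:6][CH:5]=[CH:2]2)nc1>>c1ccc(-[c:8]2o[cH:6][cH:5][cH:2]2)nc1.[H][H]` one bond has to be made, H8-H6, and two have to be broken, H8-C8 and C6-H6. The step drawn here, read from left to right, is a loss of dihydrogen from a five-membered ring (a 1,4-elimination across the ring).

The reactant is a dihydrofuran that carries a pyridine ring. Its five-membered ring runs from C8 through the ring oxygen to C6, then on to C5 and C2, and back to C8. The four ring carbons therefore form an unbroken chain, C8, C2, C5, C6, with the double bond at its centre and the ring oxygen joining its two ends.

C8 is a stereocentre. It bears H8, the ring oxygen, C2 and the pyridine ring, which is attached through the pyridine carbon next to the ring nitrogen. C6 is a methylene carbon: it bears H6, a second hydrogen, the ring oxygen and C5. C5 and C2 each bear one hydrogen. H8 and H6 thus stand on the two carbons bonded to the ring oxygen, at the two ends of the carbon chain.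

Three bonds of that chain change their order as drawn: C8-C2 rises to a double bond, C5-C6 rises to a double bond, and C2-C5 drops to a single bond. The bonds to the ring oxygen and the bond to the pyridine ring are drawn the same on both sides.

What is new in `c1ccc(-[c:8]2[cH:2][cH:5][cH:6]o2)nc1` is a furan ring, which holds the pyridine ring on C8, now bearing no hydrogen, and a single hydrogen on C6. H8 and H6 leave as one dihydrogen molecule.

Counted from the reactant at its lowest located minimum; in this class one molecule passes through the saddle point; all at B3LYP-D3(BJ)/def2-SVP, geometries and harmonic frequencies too, as an ideal gas at 298.15 K and 1 atm. From electronic to Gibbs free energy a barrier adds three changes: zero-point energy, thermal enthalpy, and entropy times minus the temperature. This reaction's barrier: 48.7 kcal/mol in electronic energy, 44.8 kcal/mol in free energy; the correction is -3.9 kcal/mol. Over 159 counted reactions of the class: a median of -4.1 kcal/mol, -4.8 kcal/mol to -3.7 kcal/mol for four in five; here it lies inside that range. Taking 4.1 kcal/mol off the electronic barrier of each of these reactions gave the one in free energy to within 0.7 kcal/mol in at least four cases in five: the margin to keep. Here: 44.6 kcal/mol with the median correction, 44.8 kcal/mol by the calculation: 0.2 kcal/mol apart, inside the margin.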